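`CS/[CH:7]=[CH:3]/[CH:8]=[CH2:9].C1COC(C[CH:4]=[O:2])O1`

I start with what is drawn. A methylthio group stands on C7, one end of the chain C7, C3, C8, C9. C9 is a bare methylene end. The other partner has its carbonyl at C4 and O2, and C4 carries a short chain that ends in a five-membered cyclic acetal. I write the step out: `CS/[CH:7]=[CH:3]/[CH:8]=[CH2:9].C1COC(C[CH:4]=[O:2])O1>>CS[C@H:7]1[CH:3]=[CH:8][CH2:9][O:2][C@@H:4]1CC1OCCO1`. As drawn, from left to right, this step is a hetero-Diels-Alder reaction of a diene with a heterodienophile.

Now the bonds. C7-C4 forms. C9-O2 forms. C3-C8 rises to a double bond. C7-C3 and C8-C9 each drop to a single bond, and so does C4-O2. The reacting atoms make a ring of six atoms, exo in shape.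

How high should the climb be? The forecaster reasoned that the sulfur lone pair would raise the diene's highest occupied orbital. It reasoned that a plain aldehyde carbonyl would pair with that orbital only moderately well. The forecaster expected a barrier near the general value for an uncatalysed addition of this sort.

And the energy of the whole step? The forecaster reasoned that losing the strong carbonyl pi bond would leave the step less downhill than an all-carbon ring closure. It expected the new carbon-oxygen single bond to repay part of that, and it expected the lost conjugation with sulfur to cost a little.

I need an energy now. The level is ωB97M-V/def2-TZVP//B3LYP-D3(BJ)/def2-SVP in the gas phase, the energies are given in electronic energy and a barrier is counted from the separated molecules, unless something else is named. The calculation gives a barrier that comes to 27.3 kcal/mol in electronic energy above the separated molecules at ωB97M-V/def2-TZVP//B3LYP-D3(BJ)/def2-SVP in the gas phase. The blind forecast of 24.0 kcal/mol for the barrier in electronic energy above the separated molecules at ωB97M-V/def2-TZVP//B3LYP-D3(BJ)/def2-SVP in the gas phase was 3.3 kcal/mol too low.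

That is one zero. The same saddle point has a second one. From there I read a barrier that comes to 32.4 kcal/mol in electronic energy above the complex of the two partners at ωB97M-V/def2-TZVP//B3LYP-D3(BJ)/def2-SVP in the gas phase. Next I want the gap between the two zeros. Counted from the complex of the two partners the barrier in electronic energy at B3LYP-D3(BJ)/def2-SVP in the gas phase is 7.9 kcal/mol higher than counted from the separated molecules. One caution: in a basis of this size each partner borrows the other's basis functions once the two are close, which lowers the complex and the transition state by a few kcal/mol against the separated molecules (basis-set superposition).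

Now I keep the geometries and change the level. The barrier in electronic energy above the separated molecules in the gas phase, always with the saddle point and the minima on both sides as optimised at B3LYP-D3(BJ)/def2-SVP, comes to 21.8 kcal/mol at B3LYP-D3(BJ)/def2-SVP, 21.1 kcal/mol at B3LYP-D3(BJ)/6-31G(d), 20.2 kcal/mol at PBE0-D3(BJ)/def2-SVP, 26.0 kcal/mol at ωB97X-D/def2-SVP and 27.3 kcal/mol at ωB97M-V/def2-TZVP. I take the shifts one at a time. In electronic energy in the gas phase, the change from B3LYP-D3(BJ)/def2-SVP to B3LYP-D3(BJ)/6-31G(d)//B3LYP-D3(BJ)/def2-SVP moves the barrier, counted from the separated molecules, by 0.7 kcal/mol: the two values count as about the same. In electronic energy in the gas phase, the change from B3LYP-D3(BJ)/def2-SVP to PBE0-D3(BJ)/def2-SVP//B3LYP-D3(BJ)/def2-SVP lowers the barrier, counted from the separated molecules, by 1.6 kcal/mol. In electronic energy in the gas phase, the change from B3LYP-D3(BJ)/def2-SVP to ωB97X-D/def2-SVP//B3LYP-D3(BJ)/def2-SVP raises the barrier, counted from the separated molecules, by 4.2 kcal/mol.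

Last I change the medium. Going from the gas phase to a conductor-like polarizable continuum model of acetonitrile at B3LYP-D3(BJ)/def2-SVP, in electronic energy, raises the barrier, counted from the separated molecules, by 1.5 kcal/mol. With the second continuum treatment, going from the gas phase to the SMD (solvation model based on density) continuum model of acetonitrile at B3LYP-D3(BJ)/def2-SVP, in electronic energy, raises the barrier, counted from the separated molecules, by 1.4 kcal/mol. Then I switch solvent: going from the gas phase to a conductor-like polarizable continuum model of toluene at B3LYP-D3(BJ)/def2-SVP, in electronic energy, moves the barrier, counted from the separated molecules, by 0.8 kcal/mol: the two values count as about the same. In its second treatment, going from the gas phase to the SMD (solvation model based on density) continuum model of toluene at B3LYP-D3(BJ)/def2-SVP, in electronic energy, raises the barrier, counted from the separated molecules, by 1.2 kcal/mol.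

Where does the step lead? The path closes with a -21.3 kcal/mol reaction energy in electronic energy between the minima at the two ends of the path at ωB97M-V/def2-TZVP//B3LYP-D3(BJ)/def2-SVP in the gas phase. It also carries a -18.3 kcal/mol reaction energy in electronic energy between the minima at the two ends of the path at B3LYP-D3(BJ)/def2-SVP in the gas phase. Then comes a -26.2 kcal/mol reaction energy in electronic energy between the separate, relaxed molecules of the two sides at ωB97M-V/def2-TZVP//B3LYP-D3(BJ)/def2-SVP in the gas phase. The blind forecast of -18.0 kcal/mol for the reaction energy in electronic energy between the separate, relaxed molecules of the two sides at ωB97M-V/def2-TZVP//B3LYP-D3(BJ)/def2-SVP in the gas phase was 8.2 kcal/mol too high.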